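A student asks: when one step can be quoted with several barriers, all of them correct, which number is "the barrier"?

Let us begin with the molecules as drawn: `O=[c:3]1[o:4][n:1][c:8](-[c:7]2ccc(Oc3ccccc3)nc2)[o:9]1>>O=[C:3]=[O:4].c1ccc(Oc2cc[c:7]([N:1]=[C:8]=[O:9])cn2)cc1`. The molecule on the left has a five-membered ring that holds two carbons, two oxygens and one nitrogen. C3 bears a doubly bonded oxygen and sits between O4 and O9. N1 is bonded to O4 and to C8, and C8 carries the aryl group through C7. That aryl group is a pyridine ring with a phenoxy group on the carbon next to its nitrogen.

Now read across the arrow. The bonds N1-O4, C3-O9 and C7-C8 break, and C7-N1 forms, so the aryl group ends up on N1. C3 leaves with its two oxygens, and C8-O9 rises to a double bond.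

As drawn, from left to right, this step is a loss of carbon dioxide from a dioxazolone to an isocyanate (the Lossen type).

How high is the barrier of this step? From which point is it counted? And how far does the number move when the same geometries are taken to other levels?

Let us fix the terms: the level is ωB97M-V/def2-TZVP//B3LYP-D3(BJ)/def2-SVP in the gas phase and the energies are given in electronic energy, unless something else is named; a barrier is counted from the reactant at its lowest located minimum. On those terms the step has a barrier of 44.3 kcal/mol in electronic energy above the reactant at its lowest located minimum at ωB97M-V/def2-TZVP//B3LYP-D3(BJ)/def2-SVP in the gas phase.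

Take the starting point next. There is one reactant molecule here, and two starting points appear for it: its lowest minimum, and the minimum at the reactant end of the path. The step also has a barrier of 44.1 kcal/mol in electronic energy above the minimum at the reactant end of the path at ωB97M-V/def2-TZVP//B3LYP-D3(BJ)/def2-SVP in the gas phase.

Now keep the geometries as they are and change the method that supplies the energy. The barrier in electronic energy above the reactant at its lowest located minimum in the gas phase, always with the saddle point and the minima on both sides as optimised at B3LYP-D3(BJ)/def2-SVP, comes to 41.4 kcal/mol at B3LYP-D3(BJ)/def2-SVP, 46.4 kcal/mol at M06-2X/6-311+G(d,p), 42.5 kcal/mol at ωB97X-D/6-311+G(d,p) and 44.3 kcal/mol at ωB97M-V/def2-TZVP.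

Take the level of the geometries as the reference. Against that reference, in electronic energy in the gas phase, the change from B3LYP-D3(BJ)/def2-SVP to M06-2X/6-311+G(d,p)//B3LYP-D3(BJ)/def2-SVP raises the barrier, counted from the reactant at its lowest located minimum, by 5.0 kcal/mol. On the same comparison, in electronic energy in the gas phase, the change from B3LYP-D3(BJ)/def2-SVP to ωB97X-D/6-311+G(d,p)//B3LYP-D3(BJ)/def2-SVP raises the barrier, counted from the reactant at its lowest located minimum, by 1.1 kcal/mol.

Where does the step lead? The path ends at carbon dioxide and the isocyanate `O=C=Nc1ccc(Oc2ccccc2)nc1`.

The step has a -39.7 kcal/mol reaction energy in electronic energy between the minima at the two ends of the path at ωB97M-V/def2-TZVP//B3LYP-D3(BJ)/def2-SVP in the gas phase.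

The path also has a -45.2 kcal/mol reaction energy in electronic energy between the minima at the two ends of the path at B3LYP-D3(BJ)/def2-SVP in the gas phase.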